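`CCC[N:7](C)C.C[CH2:2][Br:4]`

N7-C2 has to form and C2-Br4 has to break in `CCC[N:7](C)C.C[CH2:2][Br:4]>>CCC[N+:7](C)(C)[CH2:2]C.[Br-:4]`. As drawn, from left to right, this step is a Menshutkin reaction (an amine with an alkyl halide). Reading the drawing, N7 starts out neutral with a propyl group and two methyl groups on it, and C2 is the methylene carbon of the ethyl group, holding the bromine. On the right, N7 carries four carbon groups and a formal plus charge, and Br4 has left as bromide.

As a synthetic chemist I want one figure for the climb to the saddle point, and that is where the trouble starts: the same saddle point can be quoted as several numbers, all of them correct. How high is the barrier in bare electronic energy? Where does it stand once the vibrations come in? What does the standard state do to it, and how much hangs on the method?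

First the ground rules: unless something else is named, an energy here is an electronic energy at ωB97M-V/def2-TZVP on geometries from B3LYP-D3(BJ)/ma-def2-SVP (with p functions on hydrogen) in a conductor-like polarizable continuum model of acetonitrile, and a barrier is counted from the separated molecules; the geometries were optimised in that medium too. The calculation gives a barrier in electronic energy above the separated molecules at ωB97M-V/def2-TZVP//B3LYP-D3(BJ)/ma-def2-SVP (with p functions on hydrogen) in a conductor-like polarizable continuum model of acetonitrile that comes to 11.7 kcal/mol.

Next I bring in the vibrations, one layer at a time. The zero-point correction leaves the step with a barrier in electronic energy with zero-point energy above the separated molecules at ωB97M-V/def2-TZVP//B3LYP-D3(BJ)/ma-def2-SVP (with p functions on hydrogen) in a conductor-like polarizable continuum model of acetonitrile that comes to 12.6 kcal/mol. Moving on to enthalpy, I read a barrier in enthalpy above the separated molecules at ωB97M-V/def2-TZVP//B3LYP-D3(BJ)/ma-def2-SVP (with p functions on hydrogen) in a conductor-like polarizable continuum model of acetonitrile that comes to 12.8 kcal/mol. Free energy is the next layer, and the saddle point shows a barrier in free energy (harmonic, 1 atm) above the separated molecules at ωB97M-V/def2-TZVP//B3LYP-D3(BJ)/ma-def2-SVP (with p functions on hydrogen) in a conductor-like polarizable continuum model of acetonitrile that comes to 23.9 kcal/mol. Seen from the method used for the geometries, going from electronic energy to free energy (harmonic, 1 atm) at B3LYP-D3(BJ)/ma-def2-SVP (with p functions on hydrogen) in a conductor-like polarizable continuum model of acetonitrile raises the barrier, counted from the separated molecules, by 12.2 kcal/mol.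

The treatment of low modes after Grimme gives each vibration an entropy between that of a harmonic oscillator and that of a free rotor, closer to the rotor the softer the vibration, and leaves zero-point energy and enthalpy harmonic. With that treatment the calculation has a barrier in free energy (low modes after Grimme, 1 atm) above the separated molecules at ωB97M-V/def2-TZVP//B3LYP-D3(BJ)/ma-def2-SVP (with p functions on hydrogen) in a conductor-like polarizable continuum model of acetonitrile that comes to 24.8 kcal/mol.

The last choice among the kinds of energy is the standard state. Switching it, I get a barrier in free energy (harmonic, 1 M) above the separated molecules at ωB97M-V/def2-TZVP//B3LYP-D3(BJ)/ma-def2-SVP (with p functions on hydrogen) in a conductor-like polarizable continuum model of acetonitrile that comes to 22.0 kcal/mol. Grimme's treatment on that same footing brings a barrier in free energy (low modes after Grimme, 1 M) above the separated molecules at ωB97M-V/def2-TZVP//B3LYP-D3(BJ)/ma-def2-SVP (with p functions on hydrogen) in a conductor-like polarizable continuum model of acetonitrile that comes to 22.9 kcal/mol.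

Now I keep the structures as they are and swap only the method. With the saddle point and the minima on both sides kept as optimised at B3LYP-D3(BJ)/ma-def2-SVP (with p functions on hydrogen), the barrier in electronic energy above the separated molecules in a conductor-like polarizable continuum model of acetonitrile comes to 5.8 kcal/mol at B3LYP-D3(BJ)/ma-def2-SVP (with p functions on hydrogen), 7.0 kcal/mol at B3LYP-D3(BJ)/def2-TZVP, 10.1 kcal/mol at PBE0-D3(BJ)/def2-TZVP and 11.7 kcal/mol at ωB97M-V/def2-TZVP.

Then there is where the step leads. The path ends with a reaction energy of -29.8 kcal/mol in electronic energy between the minima at the two ends of the path at ωB97M-V/def2-TZVP//B3LYP-D3(BJ)/ma-def2-SVP (with p functions on hydrogen) in a conductor-like polarizable continuum model of acetonitrile. The same path carries a reaction energy of -30.7 kcal/mol in electronic energy between the minima at the two ends of the path at B3LYP-D3(BJ)/ma-def2-SVP (with p functions on hydrogen) in a conductor-like polarizable continuum model of acetonitrile.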